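`COC(=O)C[N+:9](=[CH2:4])[O-:8].FC(F)[C:7]#[CH:1]>>COC(=O)C[N:9]1[CH2:4][C:7](C(F)F)=[CH:1][O:8]1`

`C1CC1[N+:9](=[CH2:4])[O-:8].FC(F)[C:7]#[CH:1]>>FC(F)[C:7]1=[CH:1][O:8][N:9](C2CC2)[CH2:4]1`

The two reactions drawn here belong to one class: read from left to right, each is a 1,3-dipolar cycloaddition of a nitrone to an alkyne.

Both reactions share one alkyne and one reacting nitrone unit. In the alkyne, C7 is triply bonded to the terminal carbon C1 and carries a difluoromethyl group. In the nitrone unit, the methylene carbon C4 is double-bonded to N9, which has a positive formal charge and is also bonded to O8, which has a negative one. In each reaction C4-C7 forms and O8-C1 forms, and no bond breaks as drawn. C4-N9 drops to a single bond, and C7-C1, a triple bond in the alkyne, stands as a double bond in the product. The one group that differs sits on N9. In the (methoxycarbonyl)methyl member it is a methylene group bearing a methyl ester; in the cyclopropyl member it is a three-membered carbon ring attached through one of its carbons. N9 takes part in neither new bond, and it stands directly next to C4 and O8, the two atoms of the nitrone that do. Each product is a neutral five-membered ring, running N9, C4, C7, C1, O8, with the difluoromethyl group on C7 and the varied group on N9.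

The energies in both media rest on the geometries optimised in the gas phase; both members' barriers are counted from the separated molecules; every barrier below is an electronic energy at B3LYP-D3(BJ)/def2-SVP; a gap is called only where it is larger than 1.0 kcal/mol.

In the gas phase, the (methoxycarbonyl)methyl member has a barrier of 2.4 kcal/mol and the cyclopropyl member one of 5.1 kcal/mol; between the two lies a gap of 2.7 kcal/mol, the (methoxycarbonyl)methyl member being the lower.

For the (methoxycarbonyl)methyl member the barrier in a conductor-like polarizable continuum model of toluene is 4.9 kcal/mol, for the cyclopropyl member it is 6.7 kcal/mol: the (methoxycarbonyl)methyl member has the lower barrier, by 1.8 kcal/mol.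

The (methoxycarbonyl)methyl member's barrier moves by +2.5 kcal/mol from the gas phase to the conductor-like model of toluene, the cyclopropyl member's by +1.6 kcal/mol; taken as the cyclopropyl member's barrier less the (methoxycarbonyl)methyl member's, the gap is +2.7 kcal/mol in the gas phase and +1.8 kcal/mol in the conductor-like model of toluene, a move of 0.9 kcal/mol.

For the 266 pairs counted in this class, which 274 reactions make up, a single barrier moves by a median of 2.2 kcal/mol, the gap of a pair by a median of 0.2 kcal/mol, signs left aside; eight of ten gaps stay within 0.4 kcal/mol; counted over the 183 pairs whose gap is called in the gas phase: the same order in the conductor-like model of toluene in 173, the other order in none, too close to call in 10; the count takes in this pair too.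

As for a further pair of this class, the gap in the gas phase carries over to the conductor-like model of toluene as it is, within 0.4 kcal/mol in eight cases of ten; a single barrier is another matter: its median move, 2.2 kcal/mol, is at least twice the gap's, 0.2 kcal/mol; these numbers leave aside how near the continuum model comes to the truth.

Here the gap moves by 0.9 kcal/mol, which is beyond the allowance of 0.4 kcal/mol; the (methoxycarbonyl)methyl member has the lower barrier in the gas phase and in the conductor-like model of toluene alike: the order holds.

How often such an estimate holds was counted on some computed cases of the class; for further cases it may hold less often.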